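`C[C:8]1(C)[O:5][CH:6]=[C:2]1C(=O)C(F)(F)F`

Two methyl groups sit on C8, a single hydrogen sits on C6, and a trifluoroacetyl group sits on C2. The reactant holds a ring of four atoms, one of them oxygen, and the step is drawn as `C[C:8]1(C)[O:5][CH:6]=[C:2]1C(=O)C(F)(F)F>>C[C:8](C)=[C:2](C(=O)C(F)(F)F)[CH:6]=[O:5]`. In that ring C8 is bonded to O5, and C6 is bonded to C2 through the ring double bond. Reading across the arrow, O5-C8 breaks. C2-C8 rises to a double bond, O5-C6 rises to a double bond, and C6-C2 drops to a single bond. In the open product C6 is an aldehyde carbon, and C2 keeps its trifluoroacetyl group. As drawn, from left to right, this step is a four-electron ring opening of a 2H-oxete.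

How high does the saddle point between these two minima stand? And once a height is named, how does it depend on the kind of energy being quoted and on the reference state attached to a free energy? One and the same saddle point can be quoted as several barriers, each correct for its own definition, and these deserve to be taken in turn.

The level is ωB97M-V/def2-TZVP//B3LYP-D3(BJ)/def2-SVP in the gas phase and the energies are given in electronic energy, unless something else is named; a barrier is counted from the reactant at its lowest located minimum. Taken this way, the step has a barrier in electronic energy above the reactant at its lowest located minimum at ωB97M-V/def2-TZVP//B3LYP-D3(BJ)/def2-SVP in the gas phase that comes to 22.4 kcal/mol. The first term to bring in is the zero-point energy of the vibrations, and with it the step has a barrier in electronic energy with zero-point energy above the reactant at its lowest located minimum at ωB97M-V/def2-TZVP//B3LYP-D3(BJ)/def2-SVP in the gas phase that comes to 20.6 kcal/mol. Seen as a shift, at B3LYP-D3(BJ)/def2-SVP in the gas phase, electronic energy with zero-point energy in place of electronic energy lowers the barrier, counted from the reactant at its lowest located minimum, by 1.8 kcal/mol. Next comes a barrier in enthalpy above the reactant at its lowest located minimum at ωB97M-V/def2-TZVP//B3LYP-D3(BJ)/def2-SVP in the gas phase that comes to 20.6 kcal/mol. The free energy is the following rung of the ladder, and here the step has a barrier in free energy (harmonic, 1 atm) above the reactant at its lowest located minimum at ωB97M-V/def2-TZVP//B3LYP-D3(BJ)/def2-SVP in the gas phase that comes to 20.6 kcal/mol.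

What does the treatment of the low modes do to that figure? The calculation has a barrier in free energy (low modes after Grimme, 1 atm) above the reactant at its lowest located minimum at ωB97M-V/def2-TZVP//B3LYP-D3(BJ)/def2-SVP in the gas phase that comes to 20.5 kcal/mol. As a shift, at B3LYP-D3(BJ)/def2-SVP in the gas phase, free energy (low modes after Grimme, 1 atm) in place of electronic energy lowers the barrier, counted from the reactant at its lowest located minimum, by 1.9 kcal/mol.

One choice remains on this ladder. The standard state of a free energy is the reference concentration of a dissolved species, the amount per volume at which each species is counted. Does that reference move the barrier of this step? With harmonic modes the answer is a barrier in free energy (harmonic, 1 M) above the reactant at its lowest located minimum at ωB97M-V/def2-TZVP//B3LYP-D3(BJ)/def2-SVP in the gas phase that comes to 20.6 kcal/mol. With the low modes treated apart, the answer is a barrier in free energy (low modes after Grimme, 1 M) above the reactant at its lowest located minimum at ωB97M-V/def2-TZVP//B3LYP-D3(BJ)/def2-SVP in the gas phase that comes to 20.5 kcal/mol.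

What remains is where the step leads. The path shows a -10.4 kcal/mol reaction energy in electronic energy between the minima at the two ends of the path at ωB97M-V/def2-TZVP//B3LYP-D3(BJ)/def2-SVP in the gas phase. It also shows a -13.3 kcal/mol reaction energy in electronic energy between the minima at the two ends of the path at B3LYP-D3(BJ)/def2-SVP in the gas phase.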